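Which bonds have to be made and which broken in `c1n[cH:5][n:9][n:7][cH:1]1.c1ccc(CC[C:6]#[CH:8])cc1>>c1ccc(CC[c:6]2[cH:1]cn[cH:5][cH:8]2)cc1.[N:7]#[N:9]`? C1-C6 and C5-C8 have to form, while C1-N7 and N9-C5 have to break. As drawn, from left to right, this step is a Diels-Alder reaction of a triazine or pyridazine with an alkyne in which dinitrogen leaves in the same kinetic step. From the saddle point the path followed at this level leads down to the aromatic ring and dinitrogen and passes the bicyclic adduct's geometry without stopping at a minimum.

What are the two molecules? The ring `c1[cH:1][n:7][n:9][cH:5]n1` is a triazine: six ring atoms, three of them carbon and three nitrogen. Walk round it from C1 and you meet N7, N9, C5, an unlabelled ring nitrogen and an unlabelled ring carbon that closes back onto C1. C1 and C5 stand opposite each other, and each bears one hydrogen. N7 and N9 are neighbours and bear nothing outside the ring. And the partner? In `[CH:8]#[C:6]CCc1ccccc1` the triple bond joins C6 and C8, at the end of the molecule. C8 bears one hydrogen; C6 bears a chain of two methylene groups that ends in a phenyl ring. Which end of the alkyne meets which ring carbon? The chain-bearing end, C6, meets C1, and the hydrogen-bearing end, C8, meets C5. What leaves the ring? N7 and N9 go off as `[N:7]#[N:9]`, bonded to each other. What is new in `c1ccc(CC[c:6]2[cH:1]cn[cH:5][cH:8]2)cc1`? A six-membered pyridine ring, in which C6 and C8 stand where N7 and N9 stood, with the chain on C6, the carbon opposite the ring nitrogen, and one hydrogen each on C1, C5 and C8.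

Electronic energies in the gas phase, barriers from the separated molecules; both levels on geometries from B3LYP-D3(BJ)/def2-SVP. +4.3 kcal/mol: by so much this step's barrier moves from B3LYP-D3(BJ)/def2-SVP, 17.6 kcal/mol, to ωB97M-V/def2-TZVP, 21.9 kcal/mol. For that change the class's median is +4.1 kcal/mol over 296 steps computed alike; eight of ten lie between +3.0 kcal/mol and +6.4 kcal/mol; this step lies inside that span. The barrier at ωB97M-V/def2-TZVP of a next step computed alike is estimated by its barrier at B3LYP-D3(BJ)/def2-SVP with the class's median added, give or take 2.3 kcal/mol: no fewer than eight of ten counted steps lay within the allowance. With nothing added this step's barriers at B3LYP-D3(BJ)/def2-SVP and at ωB97M-V/def2-TZVP lie 4.3 kcal/mol apart; once the median is added the distance is 0.2 kcal/mol (the sum: 21.7 kcal/mol): within the allowance. This step is itself among the 296 steps counted.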